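`CC(C)(C)[S-:3].C[S+:2](C)[CH3:8]`

Two bonds carry this step: S3-C8 forms and C8-S2 breaks. Written out, the reaction is `CC(C)(C)[S-:3].C[S+:2](C)[CH3:8]>>CC(C)(C)[S:3][CH3:8].C[S:2]C`. The sulfur S3 belongs to `CC(C)(C)[S-]`, where it holds a formal negative charge and sits on a carbon with three methyl groups. The carbon C8 is one of three methyl groups on S2 in `C[S+:2](C)[CH3:8]`, and S2 holds a formal positive charge. When the methyl group has changed hands, both charges are gone from the drawing: the products are the thioether `CSC(C)(C)C` and `CSC`. An anion and a cation go in, two neutral molecules come out, and the methyl carbon is the only carbon whose partners change.

For somebody who wants to use such a methyl transfer, the plain question is how high the saddle point lies. A second question comes right with it: how high by which method? One and the same saddle point can carry several numbers, each of them correct for what it states, and a reader has to know which number is being quoted.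

Before any energy is named, the convention has to be fixed: energies are given in electronic energy at ωB97M-V/def2-TZVP//B3LYP-D3(BJ)/ma-def2-SVP (with p functions on hydrogen) in a conductor-like polarizable continuum model of acetonitrile, unless something else is named, and a barrier is counted from the separated molecules; the geometries were optimised in that medium too.

With that fixed, the methyl transfer shows a barrier of 13.9 kcal/mol in electronic energy above the separated molecules at ωB97M-V/def2-TZVP//B3LYP-D3(BJ)/ma-def2-SVP (with p functions on hydrogen) in a conductor-like polarizable continuum model of acetonitrile.

What do the other methods say when the geometries are kept as they are and only the energy is evaluated again? Set side by side, the barrier in electronic energy above the separated molecules in a conductor-like polarizable continuum model of acetonitrile, always with the saddle point and the minima on both sides as optimised at B3LYP-D3(BJ)/ma-def2-SVP (with p functions on hydrogen), comes to 8.1 kcal/mol at B3LYP-D3(BJ)/ma-def2-SVP (with p functions on hydrogen), 7.8 kcal/mol at B3LYP-D3(BJ)/def2-TZVP, 13.1 kcal/mol at M06-2X/def2-TZVP, 14.4 kcal/mol at ωB97X-D/def2-TZVP and 13.9 kcal/mol at ωB97M-V/def2-TZVP.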